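`C[CH2:3]/[C:5](O)=[NH+:8]\[CH2-:6]`

The single change between the two structures is the group on C5: a hydroxy group in `[CH2-:6]/[NH+:8]=[C:5](/O)[CH2:3]C`, a methyl group in `[CH2-:6]/[NH+:8]=[C:5](/C)[CH2:3]C`. Everything else is retained, including the ethyl chain on C5 and the formally anionic methylene C6 on the positively charged N8. With labels, the hydroxy case is `C[CH2:3]/[C:5](O)=[NH+:8]\[CH2-:6]>>C/[CH:3]=[C:5](/O)[NH:8][CH3:6]`.

In both members H3 leaves C3 and arrives at C6: C3-H3 breaks and C6-H3 forms. The reacting atoms C3, C5, N8, C6 and H3 make up a ring of five atoms at the transition state. C5 itself receives and gives up no bond to hydrogen. It is the neighbour of C3, the carbon that releases H3, and it is joined to N8, which carries C6. The varied group thus sits next to the reacting centres, on the atom that links the two ends of the transfer.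

Three questions are open. What does the exchange of groups on C5 do to the barrier? How far have C3-H3 and C6-H3 each come at the saddle point in the two members? Where does the step end in energy?

On conventions, what follows is electronic energy at ωB97M-V/def2-TZVP on geometries from B3LYP-D3(BJ)/def2-SVP in the gas phase wherever nothing else is named, with each barrier counted from the minimum at the reactant end of the path. For the barrier, the calculation finds that from the methyl member to the hydroxy member the barrier in electronic energy above the minimum at the reactant end of the path at ωB97M-V/def2-TZVP//B3LYP-D3(BJ)/def2-SVP in the gas phase goes down by 6.7 kcal/mol, from 20.8 kcal/mol to 14.1 kcal/mol.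

The transition states come next, and bond orders are Wiberg bond orders in the IAO basis, at B3LYP-D3(BJ)/def2-SVP. C3 is the neighbour of the varied position, and C3-H3 is the bond to ask about at the outset, with C6-H3 as its counterpart. For these quantities, the two members are about the same in the mean share of their change in bond order that the two forming and breaking bonds have made, the share of its change in bond order that C6-H3 has made, the share of its change in bond order that C3-H3 has made and the synchronicity, all at the transition state. As to the position along the path, the transition state is central in both members.

At the product end, the reaction energy in electronic energy between the minima at the two ends of the path at ωB97M-V/def2-TZVP//B3LYP-D3(BJ)/def2-SVP in the gas phase for the methyl member, -31.0 kcal/mol, is higher than that for the hydroxy member, -38.3 kcal/mol.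

The barriers are also available at the level of the geometries themselves. There the hydroxy member has a barrier of 15.7 kcal/mol in electronic energy above the minimum at the reactant end of the path at B3LYP-D3(BJ)/def2-SVP in the gas phase for the hydroxy member. The methyl member has a barrier of 22.5 kcal/mol in electronic energy above the minimum at the reactant end of the path at B3LYP-D3(BJ)/def2-SVP in the gas phase for the methyl member.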